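`C[C:9]#[CH:8].C1CCC([S:5][OH:6])C1>>C/[CH:9]=[CH:8]/[S@:5](C1CCCC1)=[O:6]`

`C[C:9]#[CH:8].C1CC1[S:5][OH:6]>>C/[CH:9]=[CH:8]/[S@:5](C1CC1)=[O:6]`

The pair shown is made of two reactions of a single class: each time, from left to right as drawn, a syn addition of a sulfenic acid to an alkyne over five centres, giving the vinyl sulfoxide.

Same in both: the alkyne on the left-hand side, with a methyl group on C9 and a terminal hydrogen on C8, and a sulfenic acid partner, in which S5 is bonded to O6 and O6 carries H6. Each left-hand side of the cyclopentyl member and the cyclopropyl member therefore holds two molecules, and each right-hand side holds one, the vinyl sulfoxide. For both members, the right-hand side has two bonds that the left-hand side lacks: C9-H6 and C8-S5. O6-H6 is gone, leaving O6 bonded to S5 alone. C9-C8 is drawn as a triple bond on the left and as a double bond on the right, and S5-O6 as a single bond on the left and as a double bond on the right.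

One group is changed, the ring on S5. In the cyclopentyl member it is a five-membered carbon ring, and in the cyclopropyl member a three-membered carbon ring. On the left-hand side, this ring is bonded through one ring carbon to S5, an atom whose bonds change, and it is next to O6 across S5. On the right-hand side, it is bonded through that same ring carbon to S5, with C8 and O6 as the neighbours of S5.

Two reaction energies within 1.0 kcal/mol of each other are too close to call; otherwise the more negative one is named as the lower; the same structures, optimised at B3LYP-D3(BJ)/def2-SVP, are used for both kinds of energy, and the harmonic frequencies come from that level; only the kind of energy changes; level and medium stay B3LYP-D3(BJ)/def2-SVP and the gas phase; either member's reaction energy is a difference between the separate, relaxed molecules of the two sides: right-hand side less left-hand side; the conditions behind a free energy are an ideal gas at 1 atm for each molecule, and 298.15 K; two molecules end as one in both reactions: translation and rotation are given up for vibration, a loss of entropy that the free energy counts and the electronic energy does not.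

In electronic energy the cyclopentyl member shows a reaction energy of -27.7 kcal/mol, the cyclopropyl member one of -26.3 kcal/mol, so that the cyclopentyl member lies 1.4 kcal/mol lower.

For the reaction energy in free energy the calculation returns -13.2 kcal/mol for the cyclopentyl member and -11.9 kcal/mol for the cyclopropyl member; the difference comes to 1.3 kcal/mol, and the lower value belongs to the cyclopentyl member.

Run the cyclopropyl member's reaction forwards and the cyclopentyl member's backwards, on paper: the energy of that exchange is the cyclopropyl member's reaction energy less the cyclopentyl member's.

From electronic energy to free energy, +14.5 kcal/mol is the shift of the cyclopentyl member's reaction energy and +14.4 kcal/mol that of the cyclopropyl member's; the difference reads +1.4 kcal/mol in electronic energy and +1.3 kcal/mol in free energy and so changes by 0.1 kcal/mol.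

For 279 counted pairs from 200 reactions of the class, the median sizes are 14.5 kcal/mol for the shift of a reaction energy and 0.4 kcal/mol for the change of a difference; in eight pairs out of ten the change stays at 0.7 kcal/mol or less; a lower member can be named in electronic energy in 191 pairs: in free energy the same member is lower in 178, the other in none, and the call is too close in 13; this pair is one of the pairs counted for the class.

On a further pair from this class, take the difference in free energy to be its value in electronic energy: within 0.7 kcal/mol of that value eight times out of ten; the lower member stays the lower in 178 of 191 pairs that can be ranked; single reaction energies are shifted at least twice as much, 14.5 kcal/mol against 0.4 kcal/mol in the median; the accuracy of the harmonic treatment is not what these counts test.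

This pair's own difference changes by 0.1 kcal/mol between the two settings, within the rule's 0.7 kcal/mol; the ranking is the same both times: the cyclopentyl member lies lower in electronic energy and in free energy.

How often such an estimate holds was counted on some computed cases of the class; for further cases it may hold less often.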